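`O=c1o[cH:3][cH:8][cH:6][c:7]1C(F)(F)F.OC[C:2]#[CH:1]`

Which bonds are made and which are broken, among C7-C1, C3-C2, C1-C2, C6-C8, C7-C6 and C8-C3, in the step `O=c1o[cH:3][cH:8][cH:6][c:7]1C(F)(F)F.OC[C:2]#[CH:1]>>O=C1O[C@H:3]2[CH:8]=[CH:6][C@:7]1(C(F)(F)F)[CH:1]=[C:2]2CO`? The step drawn here, read from left to right, is a Diels-Alder reaction of a 2-pyrone with an alkyne.

C7-C1 forms and C3-C2 forms, and these are the two new bonds. No link between two atoms is cut, and neither molecule loses an atom.

The ring molecule `O=c1o[cH:3][cH:8][cH:6][c:7]1C(F)(F)F` has six members, five carbons and one oxygen, with a carbonyl carbon next to the ring oxygen. C3 stands on the other side of that oxygen and carries one hydrogen. C7 stands on the other side of the carbonyl carbon and carries the trifluoromethyl group. Written with localised bonds, the ring has double bonds at C8-C3 and C7-C6 and a single bond at C6-C8.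

The alkyne `[CH:1]#[C:2]CO` has three carbons in a chain. C1 is its terminal carbon, with one hydrogen, and C2 carries a hydroxymethyl group.

The product `O=C1O[C@H:3]2[CH:8]=[CH:6][C@:7]1(C(F)(F)F)[CH:1]=[C:2]2CO` is bicyclic. C3 and C7 are its bridgeheads, joined by three bridges of two atoms each: C8 and C6, C2 and C1, and the ring oxygen with the carbonyl carbon. It is drawn with a defined configuration at C3 and at C7.

C8-C3 drops to a single bond, C7-C6 drops to a single bond, and C6-C8 rises to a double bond. C1-C2, a triple bond in the alkyne, is drawn double in the product. The drawn orientation joins the hydrogen-bearing C1 to the trifluoromethyl-bearing C7, and the hydroxymethyl-bearing C2 to the oxygen-bearing C3.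

Each reaction energy is taken between the separate, relaxed molecules of the two sides; the geometries come from B3LYP-D3(BJ)/def2-SVP and stay the same at both levels; the comparison is of electronic energies in the gas phase. The reaction energy of this step is -37.7 kcal/mol at M06-2X/def2-TZVP, -42.2 kcal/mol at ωB97M-V/def2-TZVP; the shift is -4.5 kcal/mol. Within the class, over 389 counted steps, shifts run from -5.9 kcal/mol to -4.3 kcal/mol in eight cases of ten, with a median of -4.9 kcal/mol; this step is among those counted and lies inside that span. For a further step in this class, its reaction energy at M06-2X/def2-TZVP less 4.9 kcal/mol stands for the one at ωB97M-V/def2-TZVP, usually to within 1.0 kcal/mol, as far as that span reaches from the median; the margin is on the shift between the two levels alone, not on how accurate either level is. On this step: -37.7 kcal/mol less 4.9 kcal/mol gives -42.6 kcal/mol; at ωB97M-V/def2-TZVP the calculation gives -42.2 kcal/mol; 0.4 kcal/mol apart, inside the margin.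

How often such an estimate holds was counted on some computed cases of the class; for further cases it may hold less often.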